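`C1CC[C:1]([C:2](C2CC2)=[O:9])=[C:6]([CH3:8])C1>>C1CC/[C:1](=[C:2](\C2CC2)[OH:9])[C:6](=[CH2:8])C1`

`C1CC[C:1]([CH:2]=[O:9])=[C:6]([CH3:8])C1>>C1CC/[C:1](=[CH:2]/[OH:9])[C:6](=[CH2:8])C1`

The two reactions drawn here belong to one class: read from left to right, each is a [1,5] sigmatropic shift of hydrogen from a methyl group, cis to the carbonyl group, to the oxygen of an enone or enal, giving a dienol.

The same skeleton carries both reactions. Each starting molecule is built on a six-membered carbon ring with one double bond in it. The ends of that ring double bond are C1 and C6. C6 bears a methyl group, whose carbon is C8, and C1 bears a carbonyl group, with C2 double-bonded to O9. The atoms that take part form a chain running from C8 through C6 and C1 to C2 and O9. In both reactions the H8-O9 bond forms and the H8-C8 bond breaks: H8 leaves the methyl carbon and ends up on the carbonyl oxygen. C8-C6 rises to a double bond, C1-C2 rises to a double bond, C6-C1 drops to a single bond and C2-O9 drops to a single bond. One group tells the two reactions apart. The cyclopropyl member is a ketone, with a cyclopropyl group on C2; the hydrogen member is an aldehyde, with hydrogen on C2. That group sits on C2, next to O9, the atom that takes up H8. Each product keeps the six-membered ring, now with two double bonds leading out of it: one from C6 to the methylene end C8, one from C1 to C2. C2 then holds the hydroxyl group made of O9 and the former H8, and it keeps its cyclopropyl group or its hydrogen.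

Both media use one set of geometries, optimised in the gas phase; either member's barrier starts from the reactant at its lowest located minimum; electronic energy and the level B3LYP-D3(BJ)/def2-SVP apply to every barrier here; no lower barrier is named where the two lie within 1.0 kcal/mol.

In the gas phase the calculation gives 29.5 kcal/mol for the cyclopropyl member and 30.2 kcal/mol for the hydrogen member; the gap, 0.7 kcal/mol, is too close to call.

The cyclopropyl member's barrier stands at 30.1 kcal/mol and the hydrogen member's at 31.2 kcal/mol in a conductor-like polarizable continuum model of toluene, a gap of 1.1 kcal/mol with the cyclopropyl member as the lower.

The change from the gas phase to the conductor-like model of toluene moves the cyclopropyl member's barrier by +0.6 kcal/mol and the hydrogen member's by +1.0 kcal/mol; the hydrogen member's barrier less the cyclopropyl member's makes a gap of +0.7 kcal/mol before the change and of +1.1 kcal/mol after, a move of 0.4 kcal/mol.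

Over 199 counted pairs, made of 138 reactions of this class, a barrier's move has a median size of 0.6 kcal/mol, a gap's move one of 0.1 kcal/mol, and eight of ten gaps move by no more than 0.3 kcal/mol; of the 77 pairs with a called gap in the gas phase the order is the same in the conductor-like model of toluene for 69, the other way round for none and too close to call for 8; this pair is among those counted.

Where a further pair of the class comes in, the estimate of the gap in the conductor-like model of toluene is the gap in the gas phase, to within 0.3 kcal/mol in eight cases of ten; the barriers themselves move at least twice as far: 0.6 kcal/mol in the median against 0.1 kcal/mol; none of these numbers says how accurate the continuum model is.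

This pair's own move of the gap, 0.4 kcal/mol, lies beyond the 0.3 kcal/mol that covers eight cases of ten; too close to call in the gas phase, the pair's order is called in the conductor-like model of toluene: the cyclopropyl member has the lower barrier.

How often such an estimate holds was counted on some computed cases of the class; for further cases it may hold less often.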